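Here is what the forecaster saw, and what we now draw on the board: `C[Si](C)(C)C/[N:8]=[C:2](\C)[O:3][C:1](C)=O>>C[Si](C)(C)C[N:8]([C:1](C)=O)[C:2](C)=[O:3]`. The forecaster thought at once of an acetyl group handed from O3 to N8 inside one molecule. As drawn, from left to right, this step is a Mumm rearrangement.

Let us read the left side slowly. C1 is the carbonyl carbon of the acetyl group, and it is bonded to O3. O3 is bonded to C2, which carries a methyl group and a double bond to N8. N8 in turn carries the trimethylsilylmethyl group. On the right side N8 is bonded to both C1 and C2, and O3 has become a carbonyl oxygen on C2. N8-C1 forms and O3-C1 breaks, while C2-N8 drops to a single bond and C2-O3 rises to a double bond.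

Now we walk through the reasoning made from these structures alone. The forecaster reasoned that the lone pair on N8 should point toward the side of O3 and C1. The forecaster pictured a cyclic arrangement of N8, C2, O3 and C1, with the new bond growing as the old one gave way. The forecaster argued that such an arrangement should cost energy, because the nitrogen would have to reach C1 at an awkward angle. An electrophilic acetyl carbonyl and a moderately nucleophilic nitrogen should pull the other way, and the departing oxygen should end up as a well-stabilised carbonyl oxygen. The forecaster judged that a definite free-energy barrier could be named from these two pulls. The forecaster reasoned that the product should lie below the reactant, because amide-type conjugation should be stronger than ester-type conjugation. The forecaster concluded that the transition state would sit near the middle of the path. Both partial bonds would be long and similar, with the forming N8-C1 expected to be a little shorter than the breaking O3-C1.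

We now carry all of this over to the calculation, one item at a time. For the bookkeeping, barriers are counted from the reactant at its lowest located minimum; unless something else is named they are given in free energy (low modes after Grimme, 1 atm), in the gas phase, at ωB97M-V/def2-TZVP//B3LYP-D3(BJ)/def2-SVP. How high is the climb? With the saddle point and the minima on both sides kept as optimised at B3LYP-D3(BJ)/def2-SVP, the barrier in free energy (low modes after Grimme, 1 atm) above the reactant at its lowest located minimum in the gas phase comes to 18.7 kcal/mol at B3LYP-D3(BJ)/def2-SVP, 18.9 kcal/mol at B3LYP-D3(BJ)/def2-TZVP, 22.6 kcal/mol at M06-2X/def2-TZVP, 17.5 kcal/mol at PBE0-D3(BJ)/def2-TZVP and 20.0 kcal/mol at ωB97M-V/def2-TZVP. The blind forecast of 26.0 kcal/mol for the barrier in free energy (low modes after Grimme, 1 atm) above the reactant at its lowest located minimum at ωB97M-V/def2-TZVP//B3LYP-D3(BJ)/def2-SVP in the gas phase came out 6.0 kcal/mol too high. For the step as a whole we write down a reaction energy in free energy (low modes after Grimme, 1 atm) between the separate, relaxed molecules of the two sides at ωB97M-V/def2-TZVP//B3LYP-D3(BJ)/def2-SVP in the gas phase that comes to -12.5 kcal/mol.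

Now we turn to the geometry and start on the oxygen side of C1. There the optimised structures give an O3-C1 distance of 1.36 Å at the reactant end of the path and an O3-C1 distance of 1.69 Å at the transition state. The forecast of 1.95 Å for O3-C1 came out 0.26 Å too long. On the nitrogen side we write an N8-C1 distance of 1.41 Å at the product end of the path and an N8-C1 distance of 1.86 Å at the transition state. For this new bond, the forecast of 1.85 Å for N8-C1 came out 0.01 Å too short, which counts as a hit.

Next we put bond orders and charges on the board. Here by bond order is meant the Wiberg bond order in the IAO basis, by charge the IAO charge, at B3LYP-D3(BJ)/def2-SVP. The two bonds at C1 stand at N8-C1 with a bond order of 0.45 at the transition state and O3-C1 with a bond order of 0.55. The pair around C2 stands at C2-O3 with a bond order of 1.25 and C2-N8 with a bond order of 1.57. On O3 we go from a charge of -0.35 e on O3 at the reactant end of the path to a charge of -0.43 e on O3 at the transition state. On C1 we go from a charge of 0.53 e on C1 at the reactant end of the path to a charge of 0.51 e on C1 at the transition state. On N8 we go from a charge of -0.27 e on N8 at the reactant end of the path to a charge of -0.26 e on N8 at the transition state.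

How far has each bond come? N8-C1 has made 41% of its change in bond order, and O3-C1 has made 49% of its change in bond order. The two forming and breaking bonds have made 45% of their change in bond order on average. And the look of the transition state? The blind forecast that the transition state would be central holds: this is a central transition state.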